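`CC(=O)/[CH:7]=[N+:3](/C)[O-:1].O=[N+]([O-])[CH:5]=[CH2:4]`

Student: I have found a barrier for this cycloaddition in my notes, but how far does that number depend on the level at which it was obtained?

Tutor: Let us begin with the bonds. C7-C5 forms and O1-C4 forms; these are the two new bonds of the step. Beside them, C7-N3 drops to a single bond and C5-C4 drops to a single bond. You can read all of this off the whole reaction, `CC(=O)/[CH:7]=[N+:3](/C)[O-:1].O=[N+]([O-])[CH:5]=[CH2:4]>>CC(=O)[C@@H:7]1[N:3](C)[O:1][CH2:4][C@@H:5]1[N+](=O)[O-]`. One reactant is `CC(=O)/[CH:7]=[N+:3](/C)[O-:1]`, where C7 bears the acetyl group, N3 bears a methyl group and a formal positive charge, and O1 bears the formal negative charge. The other reactant is `O=[N+]([O-])[CH:5]=[CH2:4]`, where C5 bears the nitro group and C4 is the methylene end. In the product `CC(=O)[C@H]1[C@@H]([N+](=O)[O-])CON1C` the acetyl-bearing carbon and the nitro-bearing carbon are neighbours, and the oxygen is joined to the methylene carbon.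

At the saddle point the reacting atoms form a ring of five atoms, and its shape is exo, with the acetyl carbonyl group s-trans to the reacting C7-N3 double bond. The saddle point and the minima on both sides were optimised at B3LYP-D3(BJ)/def2-SVP in the gas phase; each other level is a single point on those geometries.

Now your question splits into several. How high is the barrier at the geometry's own level? What does each other level give for it, and for the reaction energy? Before any value, one convention: energies are given in electronic energy at B3LYP-D3(BJ)/def2-SVP in the gas phase, unless something else is named, and a barrier is counted from the separated molecules.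

The optimisation's own level yields a 5.8 kcal/mol barrier in electronic energy above the separated molecules at B3LYP-D3(BJ)/def2-SVP in the gas phase. For the whole step it yields a reaction energy of -24.7 kcal/mol in electronic energy between the separate, relaxed molecules of the two sides at B3LYP-D3(BJ)/def2-SVP in the gas phase.

Take next the level whose name differs only by the missing correction term. The single points there give a 14.8 kcal/mol barrier in electronic energy above the separated molecules at B3LYP/def2-SVP//B3LYP-D3(BJ)/def2-SVP in the gas phase. As for the shift, set against B3LYP-D3(BJ)/def2-SVP, B3LYP/def2-SVP//B3LYP-D3(BJ)/def2-SVP raises the barrier, counted from the separated molecules, by 9.0 kcal/mol, both in electronic energy in the gas phase. The step as a whole comes out with a reaction energy of -16.7 kcal/mol in electronic energy between the separate, relaxed molecules of the two sides at B3LYP/def2-SVP//B3LYP-D3(BJ)/def2-SVP in the gas phase.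

Then comes a level with another name and another basis set. Here the calculation finds a 5.3 kcal/mol barrier in electronic energy above the separated molecules at M06-2X/6-31G(d)//B3LYP-D3(BJ)/def2-SVP in the gas phase. In comparison, set against B3LYP-D3(BJ)/def2-SVP, M06-2X/6-31G(d)//B3LYP-D3(BJ)/def2-SVP moves the barrier, counted from the separated molecules, by 0.5 kcal/mol, which counts as about the same, both in electronic energy in the gas phase. Product and reactants are separated by a reaction energy of -35.6 kcal/mol in electronic energy between the separate, relaxed molecules of the two sides at M06-2X/6-31G(d)//B3LYP-D3(BJ)/def2-SVP in the gas phase.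

One level remains. Its single points put the step at a reaction energy of -25.7 kcal/mol in electronic energy between the separate, relaxed molecules of the two sides at ωB97X-D/def2-TZVP//B3LYP-D3(BJ)/def2-SVP in the gas phase. The saddle point stands at a 13.1 kcal/mol barrier in electronic energy above the separated molecules at ωB97X-D/def2-TZVP//B3LYP-D3(BJ)/def2-SVP in the gas phase. For the shift, set against B3LYP-D3(BJ)/def2-SVP, ωB97X-D/def2-TZVP//B3LYP-D3(BJ)/def2-SVP raises the barrier, counted from the separated molecules, by 7.3 kcal/mol, both in electronic energy in the gas phase.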